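Bonds first, in `CC(C)(C)O[C@:5]1(C)[C:7](C)=[CH:1][C:6]1=O>>CC(C)(C)O/[C:5](C)=[C:7](\C)[CH:1]=[C:6]=O`: C6-C5 has to break, and no new bond forms. The step drawn here, read from left to right, is an electrocyclic ring opening of a cyclobutenone to a vinylketene.

Now I read the drawing. The reactant holds a four-membered ring. C6 is the carbonyl carbon. C5 carries a methyl group and the tert-butoxy group. C7 carries a methyl group, and C1 carries a hydrogen. Three further bonds change in the drawing. C1-C7 drops to a single bond. C7-C5 rises to a double bond. C6-C1 rises to a double bond.

That leaves me with open questions. How long is the breaking bond at the saddle point? Have the other three bonds kept pace with it? Do the two parting carbons change their charge? How high is the climb, and where does the step end?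

I take the length now. The optimised structures have C6-C5 measuring 1.59 Å at the reactant end of the path and C6-C5 measuring 2.12 Å at the transition state.

Length alone gives me no scale for progress, so I turn to bond orders. By bond order is meant the Wiberg bond order in the IAO basis, by charge the IAO charge, at B3LYP-D3(BJ)/def2-SVP. At the saddle point I find a C6-C5 bond order of 0.39 at the transition state. The other three bonds show a C6-C1 bond order of 1.37, a C7-C5 bond order of 1.26 and a C1-C7 bond order of 1.37. C6-C5 has covered 58% of the way to its product bond order. This is a central transition state.

Next, the parting carbons. The calculation places 0.34 e on C6 at the reactant end of the path and 0.36 e on C6 at the transition state. Its partner has 0.17 e on C5 at the reactant end of the path and 0.12 e on C5 at the transition state.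

Is there an intermediate on the way? The path has a single stage.

Now the height. The setting, unless another is named: electronic energy, ωB97M-V/def2-TZVP//B3LYP-D3(BJ)/def2-SVP, the gas phase; a barrier is measured from the minimum at the reactant end of the path. I go through the methods in one sweep: on the geometries optimised at B3LYP-D3(BJ)/def2-SVP, the saddle point's and those of the minima on both sides, the barrier in electronic energy above the minimum at the reactant end of the path in the gas phase comes to 23.3 kcal/mol at B3LYP-D3(BJ)/def2-SVP, 24.4 kcal/mol at B3LYP/6-31G(d), 23.3 kcal/mol at B3LYP-D3(BJ)/6-31G(d), 24.5 kcal/mol at PBE0-D3(BJ)/def2-TZVP and 26.4 kcal/mol at ωB97M-V/def2-TZVP.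

Does a continuum medium move this? At B3LYP-D3(BJ)/def2-SVP, in electronic energy, the SMD (solvation model based on density) continuum model of acetonitrile in place of the gas phase raises the barrier, counted from the reactant at its lowest located minimum, by 1.2 kcal/mol. For the other medium, at B3LYP-D3(BJ)/def2-SVP, in electronic energy, the SMD (solvation model based on density) continuum model of toluene in place of the gas phase moves the barrier, counted from the reactant at its lowest located minimum, by 0.8 kcal/mol, which counts as about the same.

Where does the step end? The path closes with a reaction energy of 0.7 kcal/mol in electronic energy between the minima at the two ends of the path at ωB97M-V/def2-TZVP//B3LYP-D3(BJ)/def2-SVP in the gas phase.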